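Start with the bond that forms and the bond that breaks, and keep your eye on both in this drawing: `[Pd+:6](<-[P:1](C(C)(C)C)(C(C)(C)C)C(C)(C)C)(<-[OH:3][B-:5]1(OCCO1)[c:2]1ccc(cc1)F)[c:4]1oc(-c2cc(-c3c(ccs3)C)nc(c2)-c2cnccc2)cc1>>[Pd:6](<-[P:1](C(C)(C)C)(C(C)(C)C)C(C)(C)C)([c:4]1oc(-c2cc(nc(c2)-c2cnccc2)-c2sccc2C)cc1)([c:2]1ccc(F)cc1)<-[OH:3][B:5]1OCCO1`. The bond Pd6-C2 is completed, and C2-B5 is lost. The step is the transmetalation of an aryl boronate to palladium. You are going to test a forecast against a calculation here, and you ought to hear at once where the numbers come from. The source of both geometries and energies is the neural network potential OrbMol v2.

What sits on palladium and on boron? P1 belongs to tri-tert-butylphosphine, C4 is a carbon of a furan ring, and O3 is a hydroxyl oxygen shared with B5. The far side of that furan holds a pyridine, which in turn carries a methylthiophene and a second pyridine. B5 holds O3, the fluorophenyl group through C2, and the pair of ring oxygens of a glycol ester; the drawing puts a positive charge on palladium and a negative charge on boron. C2 already touches Pd6 at the start, though the drawing shows no bond between the two.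

The forecaster read that contact as a down payment: much of the approach had already been paid for, and the ring of Pd6, O3, B5 and C2 stood preorganised. The step looked like a slide of the fluorophenyl group from boron to palladium, with the ring tilting towards a true sigma bond and B5 going from tetrahedral to trigonal. The forecaster judged that the strained ring and the stretching of a strong boron-carbon bond would set the barrier, while the electron-rich phosphine, the fairly electron-rich ipso carbon and the ring oxygens on B5 would help, and settled on a modest climb. The loss of charge separation between cationic palladium and anionic boron seemed strongly rewarded in the gas phase. Against that stood the weak hold of O3 on the neutral ester, loosened by the strong pull of C4 opposite it, and the crowding of two aryl groups beside the bulky phosphine, yet the call remained a clearly downhill step. The saddle was pictured as fairly early to middling, with the forming bond already near its final length and the breaking bond well stretched.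

Now open the calculation. Only this step of the coupling was computed, starting from the bound boronate. Its numbers follow a stated reference. The potential stands in for ωB97M-V in def2-TZVPD. How should you read them? Barriers count from the starting form, as gas-phase electronic energy, if nothing else is said. The path climbs to a saddle point 9.8 kcal/mol above the start in electronic energy, and the thermal count gives a barrier of 8.6 kcal/mol in free energy at 298 K, Grimme's treatment of low modes. The path started from one initial conformer. The guess for the barrier in electronic energy, 10.0 kcal/mol, ended up 0.2 kcal/mol too high.

And the end of the step? The step ends 3.6 kcal/mol below its start in electronic energy, and in free energy at 298 K the end lies at -5.3 kcal/mol against the start. The guess for end minus start in electronic energy, -13.0 kcal/mol, was 9.4 kcal/mol too low. That leaves 13.4 kcal/mol in electronic energy for the reverse step.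

Now follow the atoms. Pd6-C2 passes from 2.37 Å at the outset to 2.13 Å at the top and to 2.02 Å at the finish. The forecast of 2.21 Å for the forming bond at the saddle point lay 0.08 Å too long. C2-B5 moves from 1.63 Å at the outset to 1.97 Å at the top. The guess of 1.90 Å for the breaking bond at the saddle point proved 0.07 Å too short.

How are the atoms arranged around palladium? At the top C2 stands opposite P1, and O3 opposite C4, and the angle C4-Pd6-O3 reads 163° at the top, against 167° at the outset and 163° at the finish. At the outset the angle C2-Pd6-O3 is 68°, at the top 77°, at the finish 83°, and at the outset Pd6-O3 is 2.13 Å, at the top 2.18 Å. At the top Pd6-P1 stands at 2.39 Å; it is 2.33 Å at the outset and 2.46 Å at the finish, and Pd6-C4 is 1.96 Å at all three points.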